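At the saddle point of the step drawn below, which hydrogen stands nearer to its new oxygen, and how far has each old bond to nitrogen stretched? The step reads `C(C(F)(F)F)O[C@@]([C@]1(CCC[C@@H](C(=O)O)N)NC1)([O-:5])[NH+:8]1CCCC1.c1cc[c:10](=[O:4])[nH:3]c1>>C(F)(CO[C@@]([N:8]1CCCC1)([C@]1(CCC[C@H](N)C(=O)O)NC1)[OH:5])(F)F.[n:3]1[c:10]([OH:4])cccc1`. The change drawn is a proton relay through 2-pyridone that turns a zwitterionic tetrahedral adduct into the neutral one.

In the substrate one tetrahedral carbon bears a trifluoroethoxy group, a three-membered ring holding one nitrogen, and a five-membered nitrogen ring. On that same carbon sit O5, with a formal negative charge, and N8, with a formal positive charge and the hydrogen H8. The pyridone has H3 on N3, and O4 is doubly bonded to C10. Comparing the two sides, two bonds form, O5-H3 and H8-O4, and two break, N8-H8 and N3-H3. So H3 leaves the pyridone for O5, H8 leaves N8 for O4, and in the products neither O5 nor N8 bears a formal charge. Which of the two new bonds is shorter at the transition state, and which of the two old ones has stretched further?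

In the reactants the bonds that break show N8-H8 at 1.05 Å at the reactant end of the path and N3-H3 measuring 1.05 Å at the path's reactant end. Of these two bonds, N8-H8 at the transition state, 1.10 Å, is shorter than N3-H3, 1.35 Å. Of the two bonds that form, H8-O4 in the transition structure, 1.49 Å, is longer than O5-H3, 1.15 Å. In the products the new bonds show O5-H3 measuring 0.99 Å in the path's last minimum and H8-O4 measuring 1.00 Å at the path's end.

How do the bond orders describe the same structure? The Wiberg bond orders are those of GFN2-xTB. The two bonds that form carry a bond order of 0.50 for O5-H3 in the transition state and a bond order of 0.19 for H8-O4. The two bonds that break carry a bond order of 0.69 for N8-H8 and a bond order of 0.37 for N3-H3. The carbon-oxygen bond of the pyridone has a bond order of 1.38 for O4-C10.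

How high is the barrier, and where does the step finish? Barriers count from the minimum at the start of the path, in gas-phase electronic energy, unless noted; at the reactant end the molecules form a single complex. The neural network potential OrbMol v2 provided both geometries and energies. The computation yields a 4.1 kcal/mol barrier. The step as a whole has a reaction energy that comes to -2.4 kcal/mol between the two end minima, with the products still together as one complex. A single starting conformer stands behind the barrier. The potential aims to copy ωB97M-V/def2-TZVPD. The energy of the saddle point was lowered by three tenths of a kcal/mol, a shift fitted to DFT on related steps.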